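A: Begin with the ring of atoms in which the bonds change, here in `Fc1ccccc1[C@@H:7]([CH:8]=[CH2:3])[O:4][C:1](C(F)(F)F)=[NH:9]>>Fc1ccccc1/[CH:7]=[CH:8]/[CH2:3][NH:9][C:1](C(F)(F)F)=[O:4]`. Six atoms make it up: N9, C1, O4, C7, C8 and C3. C1 carries the trifluoromethyl group, and C7 carries the fluorinated phenyl ring.

B: What happens inside that ring?

A: N9-C3 forms and O4-C7 breaks. C1-O4 rises to a double bond and N9-C1 drops to a single bond. C7-C8 rises to a double bond and C8-C3 drops to a single bond.

A: The step drawn here, read from left to right, is a [3,3]-sigmatropic rearrangement of an allylic imidate to an amide (the Overman type).

B: And the shape of the ring at the saddle point?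

A: The calculation finds a chair.

B: Which number is the barrier, then? How far does it move with the kind of energy, with the level, with the medium?

A: First the setting: the setting, unless another is named: electronic energy, ωB97M-V/def2-TZVP//B3LYP-D3(BJ)/def2-SVP, the gas phase, with a barrier measured from the reactant at its lowest located minimum. For the bare electronic energy, the calculation has a barrier that comes to 33.5 kcal/mol in electronic energy above the reactant at its lowest located minimum at ωB97M-V/def2-TZVP//B3LYP-D3(BJ)/def2-SVP in the gas phase.

B: Now zero-point energy?

A: That correction brings a barrier that comes to 32.4 kcal/mol in electronic energy with zero-point energy above the reactant at its lowest located minimum at ωB97M-V/def2-TZVP//B3LYP-D3(BJ)/def2-SVP in the gas phase.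

B: Enthalpy?

A: Enthalpy brings a barrier that comes to 32.1 kcal/mol in enthalpy above the reactant at its lowest located minimum at ωB97M-V/def2-TZVP//B3LYP-D3(BJ)/def2-SVP in the gas phase.

B: And free energy?

A: The harmonic treatment brings a barrier that comes to 32.9 kcal/mol in free energy (harmonic, 1 atm) above the reactant at its lowest located minimum at ωB97M-V/def2-TZVP//B3LYP-D3(BJ)/def2-SVP in the gas phase. Treating the low modes after Grimme brings a barrier that comes to 32.8 kcal/mol in free energy (low modes after Grimme, 1 atm) above the reactant at its lowest located minimum at ωB97M-V/def2-TZVP//B3LYP-D3(BJ)/def2-SVP in the gas phase.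

B: What does the standard state mean here?

A: For a dissolved species, the standard state is the reference concentration to which its free energy is referred. Changing the reference, the harmonic treatment brings a barrier that comes to 32.9 kcal/mol in free energy (harmonic, 1 M) above the reactant at its lowest located minimum at ωB97M-V/def2-TZVP//B3LYP-D3(BJ)/def2-SVP in the gas phase. The Grimme treatment of the low modes brings a barrier that comes to 32.8 kcal/mol in free energy (low modes after Grimme, 1 M) above the reactant at its lowest located minimum at ωB97M-V/def2-TZVP//B3LYP-D3(BJ)/def2-SVP in the gas phase.

B: What do other levels give on the same geometries?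

A: On the geometries optimised at B3LYP-D3(BJ)/def2-SVP, the saddle point's and those of the minima on both sides, the barrier in electronic energy above the reactant at its lowest located minimum in the gas phase comes to 27.7 kcal/mol at B3LYP-D3(BJ)/def2-SVP, 32.0 kcal/mol at PBE0-D3(BJ)/def2-SVP, 35.6 kcal/mol at ωB97X-D/def2-SVP and 33.5 kcal/mol at ωB97M-V/def2-TZVP.

B: How does each compare with the level of the geometry?

A: From B3LYP-D3(BJ)/def2-SVP to PBE0-D3(BJ)/def2-SVP//B3LYP-D3(BJ)/def2-SVP the barrier, counted from the reactant at its lowest located minimum, rises by 4.3 kcal/mol; both barriers are in electronic energy in the gas phase. In the other comparison, from B3LYP-D3(BJ)/def2-SVP to ωB97X-D/def2-SVP//B3LYP-D3(BJ)/def2-SVP the barrier, counted from the reactant at its lowest located minimum, rises by 7.9 kcal/mol; both barriers are in electronic energy in the gas phase.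

B: And a continuum medium in place of the gas phase?

A: Going from the gas phase to a conductor-like polarizable continuum model of toluene at B3LYP-D3(BJ)/def2-SVP, in electronic energy, lowers the barrier, counted from the reactant at its lowest located minimum, by 1.9 kcal/mol.

B: The second model of that solvent?

A: Going from the gas phase to the SMD (solvation model based on density) continuum model of toluene at B3LYP-D3(BJ)/def2-SVP, in electronic energy, lowers the barrier, counted from the reactant at its lowest located minimum, by 2.2 kcal/mol.

B: And the other solvent?

A: Going from the gas phase to a conductor-like polarizable continuum model of acetonitrile at B3LYP-D3(BJ)/def2-SVP, in electronic energy, lowers the barrier, counted from the reactant at its lowest located minimum, by 3.6 kcal/mol. With the second model, going from the gas phase to the SMD (solvation model based on density) continuum model of acetonitrile at B3LYP-D3(BJ)/def2-SVP, in electronic energy, lowers the barrier, counted from the reactant at its lowest located minimum, by 4.0 kcal/mol.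

B: Where does the step lead?

A: The step has a -30.1 kcal/mol reaction energy in electronic energy between the minima at the two ends of the path at B3LYP-D3(BJ)/def2-SVP in the gas phase. The step has a -26.1 kcal/mol reaction energy in electronic energy between the minima at the two ends of the path at ωB97M-V/def2-TZVP//B3LYP-D3(BJ)/def2-SVP in the gas phase.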